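I start from the drawing: `COC[C@H]1C[C@H:3]2[CH:9]=[CH:8][C@@H:4]1[C:1](=O)[O:7]2>>O=[C:1]=[O:7].COC[C@H]1C[CH:3]=[CH:9][CH:8]=[CH:4]1`. On seeing it, the forecaster thought that the ester bridge would leave as one unit. As drawn, from left to right, this step is a retro-Diels-Alder loss of carbon dioxide from the bicyclic adduct of a 2-pyrone and an alkene.

I read the atoms. The carbon ring of the reactant has six members. C1 is joined to C4 and carries the carbonyl oxygen. O7 joins C1 to C3. The methoxymethyl group stands on the ring carbon next to C4. C4-C1 breaks and C3-O7 breaks. C8-C9 drops to a single bond. C4-C8 and C9-C3 each rise to a double bond, and O7-C1 rises to a double bond. Carbon dioxide leaves, and a cyclohexadiene stays.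

Now I follow the forecaster's reasoning, one step at a time. The forecaster reasoned that the price of the step would lie in stretching two sigma bonds at once. It reasoned that twisting the lactone carbon toward linearity would add to that price. The forecaster argued that the stability of carbon dioxide and the release of a small gas would pay some of it back. It guessed a barrier from that balance.

Next, the lengths. The forecaster judged that C3-O7 would be the weaker of the two breaking bonds. It argued that growing carbonyl character on C1 should assist that cleavage. It expected C3-O7 to be the longer of the two at the transition state. It guessed a stretched length for each bond.

Then the look of the saddle point. The forecaster reasoned that both bonds would have to stretch beyond their normal lengths before the electron shift could finish. It reasoned that the diene and carbon dioxide would still be unfinished at that point. It expected a transition state in the middle of the path.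

That is the whole forecast. I turn to the calculation and take one item at a time. The optimised saddle point has a single imaginary frequency of 501i cm-1.

I begin with the carbon-carbon bond. The calculation has C4-C1 measuring 1.53 Å at the reactant end of the path, and next comes C4-C1 measuring 1.78 Å at the transition state. On this bond, the forecast of 2.15 Å for C4-C1 was 0.37 Å too long.

I run the same check on the carbon-oxygen bond. The optimised structures show C3-O7 measuring 1.45 Å at the reactant end of the path, and then C3-O7 measuring 2.20 Å at the transition state. The forecast of 2.25 Å for C3-O7 was 0.05 Å too long, which counts as a hit.

I move on to the electrons. Charges are IAO charges and bond orders are Wiberg bond orders in the IAO basis, at B3LYP-D3(BJ)/def2-SVP. The bond order of C4-C1 at the transition state, 0.60, is larger than that of C3-O7, 0.26. C4-C1 has made 36% of its change in bond order at the transition state. C3-O7 has made 71% of its change in bond order. The two breaking bonds have made 53% of their change in bond order on average. The blind forecast that the transition state would be central holds: the saddle point is central.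

I stay at this point of the path and look closer. At the transition state, C4-C1 is less advanced than C3-O7. The path runs in one stage. The pair of breaking bonds comes out with a synchronicity of 0.67 at the transition state. Of the stretching of the two breaking bonds in the imaginary mode, C4-C1 makes up 59%.

Now the ring. The saddle point has a bond order of 1.26 for C4-C8 at the transition state and a bond order of 1.43 for C9-C3. Between them stands a bond order of 1.45 for C8-C9. The departing fragment has a bond order of 1.51 for O7-C1.

I check the charges on that fragment, with both ends of the comparison on hand. Oxygen O7 has -0.34 e on O7 at the reactant end of the path, then -0.45 e on O7 at the transition state. The carbonyl carbon C1 has 0.51 e on C1 at the reactant end of the path, then 0.53 e on C1 at the transition state.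

Energy is what remains. I saved it for this point. Unless something else is named, an energy here is a free energy (low modes after Grimme, 1 atm) at ωB97M-V/def2-TZVP on geometries from B3LYP-D3(BJ)/def2-SVP in the gas phase and a barrier is counted from the minimum at the reactant end of the path. Across the whole step, the calculation gives a reaction energy that comes to -10.8 kcal/mol in free energy (low modes after Grimme, 1 atm) between the minima at the two ends of the path at ωB97M-V/def2-TZVP//B3LYP-D3(BJ)/def2-SVP in the gas phase. Now the climb itself. The lactone faces a 34.7 kcal/mol barrier in free energy (low modes after Grimme, 1 atm) above the minimum at the reactant end of the path at ωB97M-V/def2-TZVP//B3LYP-D3(BJ)/def2-SVP in the gas phase. As to the height, the blind forecast of 32.0 kcal/mol for the barrier in free energy (low modes after Grimme, 1 atm) above the minimum at the reactant end of the path at ωB97M-V/def2-TZVP//B3LYP-D3(BJ)/def2-SVP in the gas phase was 2.7 kcal/mol too low.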